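Let us start with the drawing and take our time over it. The step as drawn is `Fc1ccc([C:8]#[N+:6][O-:1])cc1.C/[CH:7]=[CH:2]/C(F)(F)F>>C[C@@H:7]1[C:8](c2ccc(F)cc2)=[N:6][O:1][C@H:2]1C(F)(F)F`. In the first molecule, C8 carries a para-fluorophenyl ring and is bonded to N6, which bears O1; the formal charges are plus on N6 and minus on O1. In the second molecule, C7 carries a methyl group, C2 carries a trifluoromethyl group, and C7-C2 is the double bond between them.

As drawn, from left to right, this step is a 1,3-dipolar cycloaddition of a nitrile oxide to an alkene.

Two bonds form, C8-C7 and O1-C2. That places the methyl-bearing carbon next to C8 and the trifluoromethyl-bearing carbon next to O1. The product holds a ring of five atoms: C8, N6, O1, C2 and C7. C8-N6 is drawn triple on the left and double on the right, and C7-C2 drops to a single bond. At the saddle point, the reacting atoms form a ring of five atoms.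

How high is that saddle point, what does the whole step give back, and how far do these numbers differ from one level to the next? The saddle point and the minima on both sides are optimised at B3LYP-D3(BJ)/def2-SVP, and every other level we discuss is a single point on those geometries.

Before any energy goes on the board, we fix the convention: the level here is B3LYP-D3(BJ)/def2-SVP in the gas phase and the kind of energy electronic energy, save where another is named; a barrier is measured from the separated molecules. For the geometry's own level, the calculation finds a barrier of 10.2 kcal/mol at B3LYP-D3(BJ)/def2-SVP in the gas phase, in electronic energy, above the separated molecules. The whole step comes out with a -42.3 kcal/mol reaction energy at B3LYP-D3(BJ)/def2-SVP in the gas phase, in electronic energy, between the separate, relaxed molecules of the two sides.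

Next on the board is B3LYP/6-31G(d). What do we get for the same two quantities? This single point brings a barrier of 17.0 kcal/mol at B3LYP/6-31G(d)//B3LYP-D3(BJ)/def2-SVP in the gas phase, in electronic energy, above the separated molecules. For the whole step, we write down a -37.7 kcal/mol reaction energy at B3LYP/6-31G(d)//B3LYP-D3(BJ)/def2-SVP in the gas phase, in electronic energy, between the separate, relaxed molecules of the two sides. Now we set this level beside the geometry's own: going from B3LYP-D3(BJ)/def2-SVP to B3LYP/6-31G(d)//B3LYP-D3(BJ)/def2-SVP, in electronic energy in the gas phase, raises the barrier, counted from the separated molecules, by 6.8 kcal/mol.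

Last comes one more single point. What does this one give us? The saddle point now has a barrier of 10.5 kcal/mol at PBE0-D3(BJ)/def2-SVP//B3LYP-D3(BJ)/def2-SVP in the gas phase, in electronic energy, above the separated molecules. The step as a whole has a -48.6 kcal/mol reaction energy at PBE0-D3(BJ)/def2-SVP//B3LYP-D3(BJ)/def2-SVP in the gas phase, in electronic energy, between the separate, relaxed molecules of the two sides. Once more we set the two levels side by side: going from B3LYP-D3(BJ)/def2-SVP to PBE0-D3(BJ)/def2-SVP//B3LYP-D3(BJ)/def2-SVP, in electronic energy in the gas phase, moves the barrier, counted from the separated molecules, by 0.3 kcal/mol, which counts as about the same.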